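What is the barrier of the step `C[C:2](=[CH2:8])[N-:9][N+:4]#[C:3]c1ccccn1>>C[C:2]1=[N:9][N:4]=[C:3](c2ccccn2)[CH2:8]1`, given that one and the same saddle point can be quoted as several different numbers? C3-C8 is the one bond that forms, and no bond breaks. In the same step C2-C8 drops to a single bond, N9-C2 rises to a double bond, and C3-N4 goes from triple to double as drawn. The product holds a five-membered ring. As drawn, from left to right, this step is a 1,5-electrocyclisation of an N-vinyl nitrile imine. How high does the saddle point stand above the reactant? How far does that number move from one kind of energy to the next? From which point is it counted?

The answer begins with a convention: unless the sentence names something else, read every energy as electronic energy at ωB97M-V/def2-TZVP on geometries from B3LYP-D3(BJ)/def2-SVP in the gas phase and every barrier as measured from the reactant at its lowest located minimum. On that footing the calculation finds a 14.3 kcal/mol barrier above the reactant at its lowest located minimum, in electronic energy at ωB97M-V/def2-TZVP//B3LYP-D3(BJ)/def2-SVP in the gas phase.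

Zero-point energy is the first correction to the bare electronic energy. With it the saddle point carries a 13.4 kcal/mol barrier above the reactant at its lowest located minimum, in electronic energy with zero-point energy at ωB97M-V/def2-TZVP//B3LYP-D3(BJ)/def2-SVP in the gas phase. Going from electronic energy to electronic energy with zero-point energy at B3LYP-D3(BJ)/def2-SVP in the gas phase moves the barrier, counted from the reactant at its lowest located minimum, by 0.9 kcal/mol: the two values count as about the same.

The enthalpy of activation is the enthalpy difference between the transition state and the reactant, which adds thermal energy and the pressure-volume term to the zero-point-corrected energy. Enthalpy gives a 12.8 kcal/mol barrier above the reactant at its lowest located minimum, in enthalpy at ωB97M-V/def2-TZVP//B3LYP-D3(BJ)/def2-SVP in the gas phase. Going from electronic energy to enthalpy at B3LYP-D3(BJ)/def2-SVP in the gas phase lowers the barrier, counted from the reactant at its lowest located minimum, by 1.5 kcal/mol.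

Free energy comes next, beginning with the harmonic treatment. Here the step has a 14.4 kcal/mol barrier above the reactant at its lowest located minimum, in free energy (harmonic, 1 atm) at ωB97M-V/def2-TZVP//B3LYP-D3(BJ)/def2-SVP in the gas phase. Going from electronic energy to free energy (harmonic, 1 atm) at B3LYP-D3(BJ)/def2-SVP in the gas phase moves the barrier, counted from the reactant at its lowest located minimum, by 0.1 kcal/mol: the two values count as about the same.

The treatment of the low modes is the next choice, and it gives a 14.0 kcal/mol barrier above the reactant at its lowest located minimum, in free energy (low modes after Grimme, 1 atm) at ωB97M-V/def2-TZVP//B3LYP-D3(BJ)/def2-SVP in the gas phase. Going from electronic energy to free energy (low modes after Grimme, 1 atm) at B3LYP-D3(BJ)/def2-SVP in the gas phase moves the barrier, counted from the reactant at its lowest located minimum, by 0.3 kcal/mol: the two values count as about the same.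

The last choice among the kinds of energy is the standard state. With it come a 14.4 kcal/mol barrier above the reactant at its lowest located minimum, in free energy (harmonic, 1 M) at ωB97M-V/def2-TZVP//B3LYP-D3(BJ)/def2-SVP in the gas phase and a 14.0 kcal/mol barrier above the reactant at its lowest located minimum, in free energy (low modes after Grimme, 1 M) at ωB97M-V/def2-TZVP//B3LYP-D3(BJ)/def2-SVP in the gas phase.

Now the zero of the count. The reactant is one molecule, so separated partners play no part here. All the barriers so far share the zero named at the outset. A further starting point is the minimum at the reactant end of the path. From that point the climb comes out as a 14.3 kcal/mol barrier above the minimum at the reactant end of the path, in electronic energy at ωB97M-V/def2-TZVP//B3LYP-D3(BJ)/def2-SVP in the gas phase.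

The path ends at the ring `CC1=NN=C(c2ccccn2)C1`. The step has a reaction energy that comes to -55.0 kcal/mol between the minima at the two ends of the path, in electronic energy at ωB97M-V/def2-TZVP//B3LYP-D3(BJ)/def2-SVP in the gas phase. The step also shows a reaction energy that comes to -43.5 kcal/mol between the minima at the two ends of the path, in electronic energy at B3LYP-D3(BJ)/def2-SVP in the gas phase.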